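Notes on this one, groups on the reacting atoms as drawn in `C[C@@H:6]1[C:4](C2CC2)=[CH:8][CH2:3][S:9]1(=O)=O>>C/[CH:6]=[C:4](\C1CC1)[CH:8]=[CH2:3].O=[S:9]=O`: C6 carries a methyl group and one hydrogen and is the stereocentre; C4, its ring neighbour, carries a cyclopropyl group; C8 has one hydrogen; C3 is a methylene; S9 carries two oxo oxygens. The starting material is a five-membered cyclic sulfone with one carbon-carbon double bond in the ring.

Now the change. C6-S9 breaks and C3-S9 breaks in the same step, and S9 leaves with both oxygens as sulfur dioxide, the second product. The sulfur ring is gone. In the four-carbon chain that stays behind, C6-C4 rises to a double bond, C8-C3 rises to a double bond, and C4-C8 drops to a single bond. The hydrocarbon product is an open-chain diene: C3 is now a terminal methylene, C6 and C4 carry the new stereogenic double bond, drawn with the methyl and cyclopropyl groups on the same side, and the stereocentre at C6 is gone.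

We have computed 34 reactions of this reaction's class ourselves and counted them into a card (a summary in numbers, counted over reactions of one class); as drawn, each of them is a cheletropic loss of sulfur dioxide from a 3-sulfolene to a diene; without exception they start from a 2-methyl-3-sulfolene with a group at position 3, or a 2-phenyl-3-sulfolene with a group at position 3 or 4; where a reaction has more than one path, the card counts the one that forms the new stereogenic double bond in the (Z) form. Energies are electronic energies at ωB97M-V/def2-TZVP//B3LYP-D3(BJ)/def2-SVP in the gas phase; a barrier counts from the minimum at the reactant end of the path. Half of the card's barriers lie under 33.0 kcal/mol, half over it; the middle eight tenths reach from 31.9 kcal/mol to 37.2 kcal/mol. The card's test on itself: each member is left out in turn and given the median of the others; the mean absolute error is 1.5 kcal/mol, and 74% of the estimates lie within two kcal/mol. Made without this reaction, the estimate is 33.0 kcal/mol. The calculation on this reaction itself puts the barrier at 32.9 kcal/mol. This barrier lies inside the span in which eight of ten of the card's barriers lie. The estimate is 0.1 kcal/mol too high; this miss is smaller than the card's mean error, 1.5 kcal/mol. For the two breaking bonds the card keeps two counts: one of the shorter and one of the longer in each reaction; at the saddle point, the card has the shorter breaking bond (C6-S9 here) between 2.17 Å and 2.29 Å in eight of ten reactions and estimates 2.21 Å; calculated: 2.17 Å; the card has the longer breaking bond (C3-S9 here) between 2.36 Å and 2.52 Å in eight of ten reactions and estimates 2.41 Å; calculated: 2.43 Å.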